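Look at the two molecules with me before any energy comes up. One partner is `[N-:8]=[N+:9]=[O:4]`, a chain of three atoms with N8 at one end, N9 in the middle and O4 at the other end; as drawn, N8 carries the negative formal charge and N9 the positive one. The other partner is `COC(=O)[C:3](OC(C)=O)=[CH2:5]`. What sits on its double bond? C3 carries two groups, a methyl ester and an acetoxy group bound through its oxygen, while C5 is a plain methylene end with nothing but hydrogens.

Which bonds must be made? The product is `COC(=O)[C@@:3]1(OC(C)=O)[N:8]=[N:9][O:4][CH2:5]1`, so the answer can be read off directly. O4-C5 forms, and N8-C3 forms. C5-C3 drops to a single bond, and so does N9-O4. You see a five-membered ring in the product as drawn, and C3 in it is a stereocentre that still holds both the ester and the acetoxy group. At the saddle point the reacting atoms form a ring of five atoms, and the carbonyl group of the methyl ester is s-cis to the reacting C5-C3 double bond.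

Now the matter of today. The saddle point and the minima on both sides were optimised at B3LYP-D3(BJ)/def2-SVP in the gas phase, and the other levels are single points on those structures. How high is the barrier, and by how much does the number differ once you name another level? A convention is needed before any figure: barriers are counted from the separated molecules; unless something else is named they are given in electronic energy, in the gas phase, at B3LYP-D3(BJ)/def2-SVP.

Take the shifts one by one, starting with the levels that share a functional name with the geometry's own. For the Pople-type basis, in electronic energy in the gas phase, the change from B3LYP-D3(BJ)/def2-SVP to B3LYP/6-31G(d)//B3LYP-D3(BJ)/def2-SVP raises the barrier, counted from the separated molecules, by 3.2 kcal/mol (this shift includes the effect of dropping the dispersion correction). For the triple-zeta basis with the same dispersion term, in electronic energy in the gas phase, the change from B3LYP-D3(BJ)/def2-SVP to B3LYP-D3(BJ)/def2-TZVP//B3LYP-D3(BJ)/def2-SVP raises the barrier, counted from the separated molecules, by 3.4 kcal/mol.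

What about the next family? With its Pople-type basis, in electronic energy in the gas phase, the change from B3LYP-D3(BJ)/def2-SVP to M06-2X/6-311+G(d,p)//B3LYP-D3(BJ)/def2-SVP raises the barrier, counted from the separated molecules, by 3.8 kcal/mol. With the triple-zeta basis, in electronic energy in the gas phase, the change from B3LYP-D3(BJ)/def2-SVP to M06-2X/def2-TZVP//B3LYP-D3(BJ)/def2-SVP raises the barrier, counted from the separated molecules, by 7.3 kcal/mol. One level remains, and there in electronic energy in the gas phase, the change from B3LYP-D3(BJ)/def2-SVP to ωB97X-D/6-311+G(d,p)//B3LYP-D3(BJ)/def2-SVP raises the barrier, counted from the separated molecules, by 5.3 kcal/mol.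

And the reaction energy, from the separate reactants to the ring product? At the geometry's own level the step has a -4.5 kcal/mol reaction energy in electronic energy between the separate, relaxed molecules of the two sides at B3LYP-D3(BJ)/def2-SVP in the gas phase. The first of the single points yields a -3.9 kcal/mol reaction energy in electronic energy between the separate, relaxed molecules of the two sides at B3LYP/6-31G(d)//B3LYP-D3(BJ)/def2-SVP in the gas phase. Then comes a -0.3 kcal/mol reaction energy in electronic energy between the separate, relaxed molecules of the two sides at B3LYP-D3(BJ)/def2-TZVP//B3LYP-D3(BJ)/def2-SVP in the gas phase. The next family shows a -10.1 kcal/mol reaction energy in electronic energy between the separate, relaxed molecules of the two sides at M06-2X/6-311+G(d,p)//B3LYP-D3(BJ)/def2-SVP in the gas phase. Its second member has a -6.9 kcal/mol reaction energy in electronic energy between the separate, relaxed molecules of the two sides at M06-2X/def2-TZVP//B3LYP-D3(BJ)/def2-SVP in the gas phase. The remaining level comes out with a -7.0 kcal/mol reaction energy in electronic energy between the separate, relaxed molecules of the two sides at ωB97X-D/6-311+G(d,p)//B3LYP-D3(BJ)/def2-SVP in the gas phase.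

So which barrier do you quote for this step? You quote it with its level attached: keeping the structures of the saddle point and of the minima on both sides as B3LYP-D3(BJ)/def2-SVP gave them, the barrier in electronic energy above the separated molecules in the gas phase is 26.4 kcal/mol at B3LYP-D3(BJ)/def2-SVP, 29.6 kcal/mol at B3LYP/6-31G(d), 29.8 kcal/mol at B3LYP-D3(BJ)/def2-TZVP, 30.2 kcal/mol at M06-2X/6-311+G(d,p), 33.7 kcal/mol at M06-2X/def2-TZVP and 31.7 kcal/mol at ωB97X-D/6-311+G(d,p).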